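In the amine borane `[BH3-:7][N@H+:8](C)COC`, N8 carries a hydrogen, H8, a methyl group and a methoxymethyl group, and its fourth bond goes to B7, which bears three hydrogens, one of them H7. As drawn, N8 has a formal positive charge and B7 a formal negative charge. The ether oxygen of the methoxymethyl group stands one carbon away from N8 and takes part in none of the drawn bond changes. In the partner `C[CH:4]=[O:2]`, C4 bears a methyl group and a hydrogen and is joined to O2 by a double bond. The reaction as drawn is `COC[N@@H+:8](C)[BH3-:7].C[CH:4]=[O:2]>>COC[N:8](C)[BH2:7].C[CH2:4][OH:2]`. As drawn, from left to right, this step is a transfer of two hydrogens from an amine borane to a carbonyl group.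

Two bonds form, H8-O2 and H7-C4, and two break, H8-N8 and B7-H7. H8 leaves N8 for O2, and H7 leaves B7 for C4, so the two hydrogens start on neighbouring atoms and end on neighbouring atoms. C4-O2 drops to a single bond, and the methyl group on C4 stays as it stands. B7 and N8 stay joined on the product side, where `BN(C)COC` carries neither formal charge and `CCO` holds both transferred hydrogens.

What the drawing leaves open is the path between these two sides: the place of the transition state and its height. The numbers along that path need two conventions: unless something else is named, an energy here is an electronic energy at B3LYP-D3(BJ)/def2-SVP in the gas phase and a barrier is counted from the complex of the two partners. Further, the bond orders are of Wiberg's kind, in the IAO basis.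

Along the path the atoms to watch are H8 and H7, with the bonds each of them leaves and enters. 3% into the stretch of the path in which the bonds change, the electronic energy at B3LYP-D3(BJ)/def2-SVP in the gas phase stands at 6.5 kcal/mol above the complex of the two partners; H8-O2 is 1.67 Å long (bond order 0.10), H7-C4 is 2.04 Å long (0.07), H8-N8 is 1.03 Å long (0.79), B7-H7 is 1.23 Å long (0.90). Where does the transition state lie? The transition state is reached at 41% of the stretch of the path in which the bonds change, and judged by how far the bond changes have come, the transition state is early. The path runs in one stage. How high does the transition state stand? The calculation gives a barrier of 12.9 kcal/mol in electronic energy above the complex of the two partners at B3LYP-D3(BJ)/def2-SVP in the gas phase. Beside it stands a barrier of 16.9 kcal/mol in electronic energy above the complex of the two partners at ωB97M-V/def2-TZVP//B3LYP-D3(BJ)/def2-SVP in the gas phase.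

Then the four labelled bonds H8-O2, H7-C4, H8-N8 and B7-H7 come up once again. 97% into the stretch of the path in which the bonds change, the electronic energy at B3LYP-D3(BJ)/def2-SVP in the gas phase stands at 7.6 kcal/mol below the complex of the two partners; H8-O2 is 0.97 Å long (bond order 0.81), H7-C4 is 1.11 Å long (0.90), H8-N8 is 1.92 Å long (0.06), B7-H7 is 2.09 Å long (0.04). The point at 97% of that stretch is not the path's end: its energy stands 6.4 kcal/mol above the minimum at the product end of the path. The step has a reaction energy of -14.0 kcal/mol in electronic energy between the minima at the two ends of the path at B3LYP-D3(BJ)/def2-SVP in the gas phase.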